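Begin with what the forecaster could see and what it could not. It had the structures, the bonds that change, the level and the medium; every number of the calculation lay out of its sight. The step as drawn is `[N-:4]=[N+:5]=[N-:8].C#C[CH2:2][N+:6](C)(C)C>>C#C[CH2:2][N:4]=[N+:5]=[N-:8].C[N:6](C)C`. Reading the drawing, C2 is a methylene carbon with the carbon-carbon triple bond on one side and N6, which bears three methyl groups and a positive charge, on the other. N4 is an end atom of the chain of three nitrogens. N4-C2 forms and C2-N6 breaks. Left of the arrow stand an anion and a cation, and right of it stand two molecules with no net charge.

The step drawn here, read from left to right, is a bimolecular nucleophilic substitution at an onium salt by an anion.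

Partner A is `[N-:4]=[N+:5]=[N-:8]`, which bears N4, N5 and N8, and partner B is `C#C[CH2:2][N+:6](C)(C)C`, which bears C2 and N6.

The forecaster reasoned that N4 would approach C2 from the side opposite to N6. It thought that the neighbouring triple bond should speed the displacement. It judged that the departing amine would be a moderate leaving group. It also expected the polar medium to favour the starting ion pair over the transition state, and that this would push the barrier up. From the balance of these three the forecaster inferred one figure for the barrier. With nitrogen on both sides of a primary carbon, both partial bonds should stretch into one common range. The forecaster expected N4-C2 to be slightly longer than C2-N6 at the transition state. An incoming anion and a neutral departing group should give a transition state nearly symmetric in bond order. The forecaster concluded that it would be central between reactant and product.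

What has to be known about the geometry? For the new bond, the yardstick comes from an N4-C2 distance of 1.49 Å at the product end of the path. The saddle point has an N4-C2 distance of 2.08 Å at the transition state. The forecast of 2.15 Å for N4-C2 proved 0.07 Å too long, which counts as a hit.

The breaking bond needs the same two points. Its starting value is a C2-N6 distance of 1.52 Å at the reactant end of the path, and the saddle point has a C2-N6 distance of 2.24 Å at the transition state. As to the leaving side, the forecast of 2.10 Å for C2-N6 proved 0.14 Å too short, which counts as a hit. Set side by side, C2-N6 at the transition state, 2.24 Å, is longer than N4-C2, 2.08 Å. The forecast that N4-C2 would be slightly longer than C2-N6 did not hold.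

How much of each bond has changed is a separate question, and it needs a measure other than distance. Charges are IAO charges and bond orders are Wiberg bond orders in the IAO basis, at B3LYP-D3(BJ)/ma-def2-SVP (with p functions on hydrogen). The saddle point carries an N4-C2 bond order of 0.37 at the transition state and a C2-N6 bond order of 0.29. N4-C2 has made 39% of its change in bond order, and C2-N6 has made 70% of its change in bond order. The two forming and breaking bonds have made 54% of their change in bond order on average. The blind forecast that the transition state would be central holds: this is a central transition state. Comparing the two bonds directly, at the transition state, N4-C2 is less advanced than C2-N6. Is there an intermediate to look for along the way? Along the path the bonds change in one stage.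

What happens inside the chain of nitrogens? The saddle point has an N4-N5 bond order of 1.78 at the transition state and an N5-N8 bond order of 2.06.

And how much charge has crossed between the partners? Partner A has given up 0.41 e of charge at the transition state, and partner B has taken up 0.41 e of charge at the transition state. The atoms at the two reacting ends can be checked one by one. N4 carries -0.63 e on N4 at the reactant end of the path and -0.48 e on N4 at the transition state. For N6 the pair is 0.08 e on N6 at the reactant end of the path and -0.12 e on N6 at the transition state.

Only now does the question of cost arise. Unless something else is named, an energy here is a free energy (low modes after Grimme, 1 M) at ωB97M-V/def2-TZVP on geometries from B3LYP-D3(BJ)/ma-def2-SVP (with p functions on hydrogen) in a conductor-like polarizable continuum model of acetonitrile and a barrier is counted from the complex of the two partners; the geometries were optimised in that medium too. Which partner pays for reaching this geometry? The electronic distortion energy of partner B at B3LYP-D3(BJ)/ma-def2-SVP (with p functions on hydrogen) in a conductor-like polarizable continuum model of acetonitrile, 39.8 kcal/mol, is larger than that of partner A, 0.5 kcal/mol. The contact between the two brings an electronic interaction energy of -17.5 kcal/mol between the two distorted partners at the transition state at B3LYP-D3(BJ)/ma-def2-SVP (with p functions on hydrogen) in a conductor-like polarizable continuum model of acetonitrile.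

Which pair of frontier orbitals lies closer? The gap from the HOMO of partner B to the LUMO of partner A at B3LYP-D3(BJ)/ma-def2-SVP (with p functions on hydrogen), 9.6 eV, is larger than the gap from the HOMO of partner A to the LUMO of partner B at B3LYP-D3(BJ)/ma-def2-SVP (with p functions on hydrogen), 5.0 eV.

What separates the two ends of the path? The calculation comes to a reaction energy that comes to 0.3 kcal/mol in free energy (low modes after Grimme, 1 M) between the minima at the two ends of the path at ωB97M-V/def2-TZVP//B3LYP-D3(BJ)/ma-def2-SVP (with p functions on hydrogen) in a conductor-like polarizable continuum model of acetonitrile.

That leaves the height of the climb from the complex. One set of structures, the saddle point and the minima on both sides as optimised at B3LYP-D3(BJ)/ma-def2-SVP (with p functions on hydrogen), gives a barrier in free energy (low modes after Grimme, 1 M) above the complex of the two partners in a conductor-like polarizable continuum model of acetonitrile of 23.6 kcal/mol at B3LYP-D3(BJ)/ma-def2-SVP (with p functions on hydrogen), 21.8 kcal/mol at B3LYP-D3(BJ)/def2-TZVP, 24.8 kcal/mol at PBE0-D3(BJ)/def2-TZVP, 29.6 kcal/mol at ωB97X-D/def2-TZVP and 29.0 kcal/mol at ωB97M-V/def2-TZVP. The blind forecast of 22.0 kcal/mol for the barrier in free energy (low modes after Grimme, 1 M) above the complex of the two partners at ωB97M-V/def2-TZVP//B3LYP-D3(BJ)/ma-def2-SVP (with p functions on hydrogen) in a conductor-like polarizable continuum model of acetonitrile proved 7.0 kcal/mol too low.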